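A: The forecaster saw the structures and the bonds that change, and it saw no number of the calculation. The reactant `CC(C)(C)[C:4]1=[CH:8][CH2:1]O[CH2:9]1` is a five-membered ring holding one oxygen and carrying a tert-butyl group.

B: Where do the reacting atoms sit?

A: The double bond joins C4, which bears the tert-butyl group, to C8. C1 and C9 flank that double bond. Each is joined to the ring oxygen and carries one of the hydrogens that leave: H1 on C1, H9 on C9.

A: The step drawn here, read from left to right, is a loss of dihydrogen from a five-membered ring (a 1,4-elimination across the ring).

B: What changes?

A: H1-C1 and C9-H9 break, and H1-H9 forms. C1-C8 and C4-C9 gain double-bond character, and C8-C4 drops to a single bond. That leaves `CC(C)(C)c1ccoc1` and `[H][H]`.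

B: What did the forecaster make of the height of the climb?

A: The forecaster reasoned that two carbon-hydrogen bonds would have to stretch at once while H1-H9 was only partly formed. It argued that the stabilisation of the product ring would arrive only late. The forecaster thought the ring oxygen would weaken both carbon-hydrogen bonds. The forecaster judged the tert-butyl group a spectator. It guessed a figure for the barrier from these points.

B: And the geometry?

A: The forecaster pictured the two carbon-hydrogen bonds stretched alike beyond their normal length. It pictured H1-H9 elongated and close to its final length. It concluded that the transition state would be central.

B: Now the calculation. How high is the climb?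

A: What follows is enthalpy at PBE0-D3(BJ)/def2-SVP on geometries from B3LYP-D3(BJ)/def2-SVP in the gas phase wherever nothing else is named, with each barrier counted from the minimum at the reactant end of the path. The step comes with a reaction energy of 9.8 kcal/mol in enthalpy between the minima at the two ends of the path at PBE0-D3(BJ)/def2-SVP//B3LYP-D3(BJ)/def2-SVP in the gas phase. The calculation gives a barrier of 45.1 kcal/mol in enthalpy above the minimum at the reactant end of the path at PBE0-D3(BJ)/def2-SVP//B3LYP-D3(BJ)/def2-SVP in the gas phase. The blind forecast of 52.0 kcal/mol for the barrier in enthalpy above the minimum at the reactant end of the path at PBE0-D3(BJ)/def2-SVP//B3LYP-D3(BJ)/def2-SVP in the gas phase was 6.9 kcal/mol too high.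

B: Then the lengths, starting with the new bond.

A: The hydrogens finish with H1-H9 measuring 0.76 Å at the product end of the path. The computed geometry has H1-H9 measuring 1.06 Å at the transition state. The forecast of 1.00 Å for H1-H9 was 0.06 Å too short, which counts as a hit.

B: And the carbon side?

A: The two bonds begin with C9-H9 measuring 1.11 Å at the reactant end of the path and H1-C1 measuring 1.11 Å. The optimised structure has C9-H9 measuring 1.51 Å at the transition state. The forecast of 1.42 Å for C9-H9 was 0.09 Å too short, which counts as a hit. H1-C1 at the transition state, 1.51 Å, and C9-H9, 1.51 Å, are about the same.

B: What do the bond orders add?

A: By bond order is meant the Wiberg bond order in the IAO basis, by charge the IAO charge, at B3LYP-D3(BJ)/def2-SVP. The three bonds that form and break show H1-H9 with a bond order of 0.43 at the transition state, H1-C1 with a bond order of 0.46 and C9-H9 with a bond order of 0.46. Around the ring stand C1-C8 with a bond order of 1.24, C4-C9 with a bond order of 1.22 and C8-C4 with a bond order of 1.60.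

B: And the charges on the four atoms that lose or join those bonds?

A: H1 and H9 start with a charge of 0.12 e on H1 at the reactant end of the path and a charge of 0.12 e on H9. Next come a charge of 0.00 e on H1 at the transition state and a charge of 0.00 e on H9. C1 and C9 start with a charge of -0.03 e on C1 at the reactant end of the path and a charge of -0.03 e on C9. Next come a charge of 0.01 e on C1 at the transition state and a charge of 0.00 e on C9.

B: How far has each bond come as a share of its whole change?

A: H1-H9 has made 43% of its change in bond order. H1-C1 has made 51% of its change in bond order, and C9-H9 has made 50% of its change in bond order. H1-C1 and C9-H9 are about equally far along at the transition state. The path has a single stage, and along the path H1-C1 and C9-H9 change together.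

B: Across all three?

A: On average the three forming and breaking bonds stand at 48% of their change in bond order at the transition state.

B: What, then, is the look of the saddle point?

A: The blind forecast that the transition state would be central holds: the saddle point is central.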